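The bonds to be made and broken carry their labels in `O=[c:1]1[o:5][n:3][c:7](-[c:9]2ccc(-c3ccoc3)nc2)[o:8]1>>O=[C:1]=[O:5].c1cc(-c2cc[c:9]([N:3]=[C:7]=[O:8])cn2)co1`. As drawn, from left to right, this step is a loss of carbon dioxide from a dioxazolone to an isocyanate (the Lossen type).

What is the reactant built on? It is one neutral molecule, with a formal charge on none of its atoms, and its core is a ring of five atoms: C1, O5, N3, C7 and O8. Going round this ring, C1 is bonded to O5, O5 to N3, N3 to C7, C7 to O8, and O8 back to C1. C1 thus stands between two ring oxygens. A third oxygen, unlabelled, is bonded to C1 outside the ring as a carbonyl oxygen.

Which bonds change? One bond forms, C9-N3, and three break: C9-C7, N3-O5 and C1-O8. Two of the three broken bonds belong to the ring, so the ring is cut into two fragments. The third broken bond joins the ring to its substituent, and C9 takes N3 as its new partner in place of C7. Two further bonds change their order: O5-C1 rises to a double bond, and C7-O8 rises to a double bond.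

Where do the atoms end up? C1, O5 and the unlabelled oxygen leave as carbon dioxide, `O=C=O`. N3, C7 and O8 stay joined as a chain on C9, which gives the isocyanate `O=C=Nc1ccc(-c2ccoc2)nc1`.

What stands on and next to the reacting atoms? C7 bears the one substituent of the ring, attached through C9, a carbon of a pyridine ring. N3 carries no group of its own in the reactant, and C1 carries oxygens alone. The two ring carbons beside C9 each bear a hydrogen. The pyridine nitrogen lies two bonds from C9, and the carbon para to C9, directly bonded to that nitrogen, bears a furan ring. The furan is attached through a carbon two bonds from its oxygen.

How far a bond has come means the share that it has made of its change in Wiberg bond order between the path's two ends; energies are electronic, at B3LYP-D3(BJ)/def2-SVP, in the gas phase, counted from the minimum at the reactant end of the path. The barrier comes to 41.5 kcal/mol, the reaction energy to -45.8 kcal/mol. The saddle point has C9-N3 at 2.14 Å (bond order 0.18), C9-C7 at 1.52 Å (bond order 0.86), N3-O5 at 1.94 Å (bond order 0.35) and C1-O8 at 2.09 Å (bond order 0.22). On the mean the four forming and breaking bonds have come 45% of their way at the saddle point; the 206 steps of its class computed alike show a median of 45%, eight of ten between 44% and 46%: this step lies at that median. Up to a reaction energy of -46.1 kcal/mol, their median, these steps make up the more downhill half, with saddle points at a median of 45%; the other half at 45%: within a point of each other: in this class the two halves do not part; this step is of the less downhill half. The 116 classes computed alike, cut in three by their median reaction energies: in the most downhill third (-107.7 kcal/mol to -31.9 kcal/mol) the classes' saddle points lie at a median of 27%, in the middle third at 40%, in the third at the uphill end (-6.0 kcal/mol to +37.8 kcal/mol) at 51%; this step's class, at -46.1 kcal/mol, is of the first third; for related steps textbooks know this direction, the more downhill the earlier the saddle point, as the Hammond postulate. Within one point of the median of this step's class: there lie eight of ten or more of its steps, and so much a next step of the class has to allow for.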